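`C[C:4](=O)[O:7]/[CH:1]=[CH:8]\[C:3](c1ccccn1)=[O:5]>>C[C:4](=O)[O:5]/[C:3](c1ccccn1)=[CH:8]\[CH:1]=[O:7]`

`CC[C:3](=[O:5])/[CH:8]=[CH:1]\[O:7][C:4](C)=O>>CC/[C:3]([O:5][C:4](C)=O)=[CH:8]/[CH:1]=[O:7]`

As drawn, from left to right, either reaction is a 1,5-shift of an acyl group between the two oxygens of an enol ester of a 1,3-dicarbonyl compound.

Common to the 2-pyridyl member and the ethyl member is the chain that reacts. An acetyl group, with C4 as its carbonyl carbon, sits on O7; O7 is bonded to C1, C1 is double-bonded to C8, and C8 is bonded to C3, the carbonyl carbon of a ketone whose oxygen is O5. In both reactions the bond O5-C4 forms and the bond O7-C4 breaks. In the same step, C3-C8 and C1-O7 each rise to a double bond, and O5-C3 and C8-C1 each drop to a single bond.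

The one group that is changed stands on C3. In the 2-pyridyl member it is a pyridine ring, attached through the ring carbon next to the ring nitrogen; in the ethyl member it is an ethyl group. C3 neither gains nor loses a neighbour, and it stands next to O5, the atom that gains the bond to C4. Each product is an enol ester with the acetyl group on O5, and C1 has become an aldehyde carbon with O7 as its oxygen.

The two barriers have the same kind of zero: the reactant at its lowest located minimum; the numbers compared are barriers at B3LYP-D3(BJ)/def2-SVP in the gas phase; each structure is optimised at B3LYP-D3(BJ)/def2-SVP, and the harmonic frequencies are computed on it at the same level; two barriers that lie 1.0 kcal/mol or less apart count as too close to call; a free energy here means 298.15 K and an ideal gas at 1 atm for every molecule. The 2-pyridyl member's barrier stands at 14.4 kcal/mol and the ethyl member's at 15.5 kcal/mol in electronic energy; the gap is 1.1 kcal/mol, and the lower barrier is the 2-pyridyl member's. In free energy the calculation gives 15.8 kcal/mol for the 2-pyridyl member and 16.6 kcal/mol for the ethyl member: the two lie 0.8 kcal/mol apart, too close to call. Between electronic energy and free energy the two barriers move by +1.4 kcal/mol (the 2-pyridyl member) and +1.1 kcal/mol (the ethyl member); with its sign, as the ethyl member's barrier less the 2-pyridyl member's, the gap reads +1.1 kcal/mol and then +0.8 kcal/mol: a move of 0.3 kcal/mol. Over 311 counted pairs, made of 235 reactions of this class, the median size of a barrier's move is 0.6 kcal/mol, that of a gap's move 0.4 kcal/mol; 0.7 kcal/mol or less is the move of eight gaps in ten; the order that is called in electronic energy, in 175 pairs, stands in free energy in 148, is turned round in none and is too close to call in 27; the count takes in this pair too. For a further pair of this class, the gap in free energy is usually found within 0.7 kcal/mol of the gap in electronic energy; the barriers themselves move somewhat further: 0.6 kcal/mol in the median against 0.4 kcal/mol, less than twice as far; none of these numbers says how accurate the harmonic treatment is. With 0.3 kcal/mol, the move of this pair's gap lies within the allowance of 0.7 kcal/mol; the pair's order, called in electronic energy, comes too close to call in free energy.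

How often such an estimate holds was counted on some computed cases of the class; for further cases it may hold less often.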